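Every bond stays in place across this step, and the indole core keeps its chlorophenyl ring, its cyclohexyl ring and its carboxylic acid on both sides. Here is the molecule, drawn once for both ends: `c12c(cc(C(O)=O)cc1)n([CH2:7][C:4](=[O:5])[N:3]([CH3:6])[CH:2]([CH3:1])C)c(c2C1CCCCC1)-c1ccc(cc1)Cl`. The chlorophenyl ring sits on the indole carbon next to the ring nitrogen, the cyclohexyl ring on the carbon after that, and the acid on the benzene part of the core. The side chain that concerns us hangs from the indole nitrogen. The step is a rotation about the bond from carbon to nitrogen in a tertiary amide. Follow the chain outward: the indole nitrogen carries the methylene C7, and C7 leads to the carbonyl carbon C4, which holds the oxygen O5. C4 is bonded to N3, and N3 carries the methyl C6 and the isopropyl group through its methine carbon C2, with C1 as one of the isopropyl methyls. The drawing therefore gives us the connections and leaves the shape open. A neural network potential named OrbMol v2 provided both geometries and energies.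

Which nitrogen substituent keeps O5 company at each end? Does the turning bond stretch? Does N3 stay in the plane of its neighbours on the way over? Does the isopropyl group sit still or join in? What does the turn cost?

The side of O5 is held by C2 before the turn and by C6 after the turn. Before the turn the torsion O5-C4-N3-C2 is about 5°, at the transition state 60°, after the turn about 165°. Before the turn the dihedral angle O5-C4-N3-C6 is about 175°, at the saddle point -70°, after the turn about 5°. At the saddle point C2 and C6 straddle the carbonyl plane and lean toward O5.

Now look at the core of the amide. Before the turn C4-N3 is 1.35 Å, at the saddle point 1.43 Å, after the turn 1.36 Å. The sum of the three bond angles at N3 moves from 359° through about 340° at the saddle to 358°. C4-O5 is 1.22 Å before the turn, 1.20 Å at the saddle and 1.22 Å after the turn. C4-C7 runs from 1.54 Å through 1.52 Å at the saddle point to 1.54 Å.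

The isopropyl group has its own part in this. The torsion angle C1-C2-N3-C6 passes from about 125° before the turn to 62° at the saddle and to about 95° after the turn. A turn about C2-N3 comes with the motion. The potential imitates ωB97M-V/def2-TZVPD.

Now for the energies. Numbers mean gas-phase electronic energy, measured from the first minimum. The turn costs a barrier of 12.4 kcal/mol. One initial conformer underlies the barrier. Counted from the start, the final form is 1.1 kcal/mol higher. The profile also gives a return barrier of 11.3 kcal/mol. Keep one limit in mind when you use these figures. Only one of the two ways over the top was computed.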